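What does the step `[H]/[N:5]=[C:1](/[CH:7]=[N:8]/O)[NH:9]C>>C[NH:9][N:8](O)[CH:7]=[C:1]=[NH:5]` do to its bonds, and how does its barrier stand between two kinds of calculation? The bond to be made is N9-N8 and the bond to be broken is N9-C1. A class here gathers steps in which the same bonds change; in this step a nitrogen-nitrogen bond forms, a carbon-nitrogen bond breaks, a carbon-carbon single bond becomes a double bond and a carbon-nitrogen double bond becomes a single bond; its fellow members are steps that start from one molecule, from a public data set, recomputed here. Of a structure only the changing bonds, and which of them have an atom in common, decide on membership; 9 non-hydrogen atoms is the largest member's size. The reactant is a neutral open-chain amidine. Its carbon C1 is double-bonded to N5, which bears one hydrogen, and single-bonded to C7 and to N9, which bears one hydrogen and a methyl group. C7 bears one hydrogen and is double-bonded to N8, and N8 carries a hydroxy group, giving an oxime end. The methylamino group is the part that changes its place: N9 leaves C1 and attaches to N8, across C7. C7-N8 drops to a single bond and C1-C7 rises to a double bond. The product is new in two places: N8 now bears three single bonds, to C7, N9 and the hydroxy group, and C1 bears two double bonds, to C7 and N5, and no other group. At the transition state N9, N8, C7 and C1 form a four-membered ring, and N5 lies outside it. Barriers from the minimum at the reactant end of the path, in electronic energy, in the gas phase, on geometries optimised at B3LYP-D3(BJ)/def2-SVP. The barrier of this step: 88.4 kcal/mol at M06-2X/def2-TZVP; 86.5 kcal/mol at ωB97M-V/def2-TZVP; the move, -1.9 kcal/mol. Its class, 67 steps computed alike, has a median of -1.4 kcal/mol for that change, with eight of ten from -2.2 kcal/mol to -0.8 kcal/mol: this step lies inside that span. For a next step of this class computed alike: add the class's median to the barrier at M06-2X/def2-TZVP and allow for 0.8 kcal/mol: in eight of ten or more of these steps the sum lay that near the barrier at ωB97M-V/def2-TZVP. This step's own two misses: 1.9 kcal/mol with nothing added, 0.5 kcal/mol with the median added (87.0 kcal/mol against 86.5 kcal/mol); the second is within the allowance. The 67 steps counted include this step.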